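Question: for the step `C[CH2:3][OH:5].COC[C:1](c1ccc(F)cc1)=[O:2]>>C[CH:3]=[O:5].COC[C@H:1](c1ccc(F)cc1)[OH:2]`, how high is the barrier, and which different numbers can be quoted for its one saddle point?

In the alcohol, C3 bears a methyl group, H3 and O5, and O5 bears H5. In the carbonyl partner, C1 is double-bonded to O2 and also carries a fluorophenyl ring and a methoxymethyl group. Reading across the arrow, H3 passes from C3 to C1, and H5 passes from O5 to O2. So H3-C1 and H5-O2 form, while H3-C3 and O5-H5 break. C3-O5 rises to a double bond, and C1-O2 drops to a single bond. As drawn, from left to right, this step is an uncatalysed transfer of two hydrogens from an alcohol to a carbonyl group.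

How high does the saddle point stand above the two separate molecules? How does that number move with the kind of energy quoted? And how does it move with the level of theory, on the same structures?

Here the level is ωB97M-V/def2-TZVP//B3LYP-D3(BJ)/def2-SVP in the gas phase, energies are told in electronic energy and a barrier is measured from the separated molecules, save where something else is named. On this footing, the step has a 28.0 kcal/mol barrier in electronic energy above the separated molecules at ωB97M-V/def2-TZVP//B3LYP-D3(BJ)/def2-SVP in the gas phase.

Now the kind of energy. Zero-point energy is the vibrational energy that a molecule keeps even in its lowest state. Once this term enters, the step has a 24.6 kcal/mol barrier in electronic energy with zero-point energy above the separated molecules at ωB97M-V/def2-TZVP//B3LYP-D3(BJ)/def2-SVP in the gas phase. On the level of the geometries, at B3LYP-D3(BJ)/def2-SVP in the gas phase, electronic energy with zero-point energy in place of electronic energy lowers the barrier, counted from the separated molecules, by 3.4 kcal/mol.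

Enthalpy is the next kind, and the calculation arrives at a 24.0 kcal/mol barrier in enthalpy above the separated molecules at ωB97M-V/def2-TZVP//B3LYP-D3(BJ)/def2-SVP in the gas phase. The matching comparison runs: at B3LYP-D3(BJ)/def2-SVP in the gas phase, enthalpy in place of electronic energy lowers the barrier, counted from the separated molecules, by 4.0 kcal/mol.

Free energy comes next, with a 36.7 kcal/mol barrier in free energy (harmonic, 1 atm) above the separated molecules at ωB97M-V/def2-TZVP//B3LYP-D3(BJ)/def2-SVP in the gas phase. Its counterpart on the level of the geometries is plain too: at B3LYP-D3(BJ)/def2-SVP in the gas phase, free energy (harmonic, 1 atm) in place of electronic energy raises the barrier, counted from the separated molecules, by 8.7 kcal/mol. The treatment of the low modes is the following choice, and here the step shows a 37.6 kcal/mol barrier in free energy (low modes after Grimme, 1 atm) above the separated molecules at ωB97M-V/def2-TZVP//B3LYP-D3(BJ)/def2-SVP in the gas phase. The standard state is the remaining choice. The harmonic treatment then yields a 34.8 kcal/mol barrier in free energy (harmonic, 1 M) above the separated molecules at ωB97M-V/def2-TZVP//B3LYP-D3(BJ)/def2-SVP in the gas phase. The treatment of the low modes, on that same standard state, yields a 35.7 kcal/mol barrier in free energy (low modes after Grimme, 1 M) above the separated molecules at ωB97M-V/def2-TZVP//B3LYP-D3(BJ)/def2-SVP in the gas phase.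

Now the level of theory, with the structures held fixed. Across the levels, one set of structures, the saddle point and the minima on both sides as optimised at B3LYP-D3(BJ)/def2-SVP, gives a barrier in electronic energy above the separated molecules in the gas phase of 19.5 kcal/mol at B3LYP-D3(BJ)/def2-SVP, 26.4 kcal/mol at M06-2X/6-31G(d), 17.0 kcal/mol at PBE0-D3(BJ)/def2-SVP, 21.3 kcal/mol at PBE0-D3(BJ)/def2-TZVP and 28.0 kcal/mol at ωB97M-V/def2-TZVP. Each shift can also be read against the level of the geometries. Here, in electronic energy in the gas phase, the change from B3LYP-D3(BJ)/def2-SVP to M06-2X/6-31G(d)//B3LYP-D3(BJ)/def2-SVP raises the barrier, counted from the separated molecules, by 6.9 kcal/mol. Then, in electronic energy in the gas phase, the change from B3LYP-D3(BJ)/def2-SVP to PBE0-D3(BJ)/def2-SVP//B3LYP-D3(BJ)/def2-SVP lowers the barrier, counted from the separated molecules, by 2.5 kcal/mol. With the larger basis named in the next comparison, in electronic energy in the gas phase, the change from B3LYP-D3(BJ)/def2-SVP to PBE0-D3(BJ)/def2-TZVP//B3LYP-D3(BJ)/def2-SVP raises the barrier, counted from the separated molecules, by 1.8 kcal/mol.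

The step ends on a reaction energy of 3.5 kcal/mol in electronic energy between the minima at the two ends of the path at B3LYP-D3(BJ)/def2-SVP in the gas phase. The same path shows a reaction energy of 0.5 kcal/mol in electronic energy between the minima at the two ends of the path at ωB97M-V/def2-TZVP//B3LYP-D3(BJ)/def2-SVP in the gas phase.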